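How high is the barrier of this step, and how far does that number differ from one level of theory to the next?

Start with the bonds that have to be made in `C/[N+:9]([CH2-:8])=[CH:4]\[C:5](C)=O.CC[C:3]#[C:7]C>>CC[C:3]1=[C:7](C)[CH2:8][N:9](C)[C@@H:4]1[C:5](C)=O`. Two bonds form, C4-C3 and C8-C7, and the drawing shows no bond that breaks.

Now read the two molecules slowly, atom by atom. In the left-hand molecule, C8 is a methylene end with a formal negative charge. It is bonded to N9, which carries the formal positive charge and a methyl group. The other end of that three-atom chain is C4, which bears the acetyl group through C5. In the second molecule, C3 and C7 are joined by a triple bond; C3 bears an ethyl group and C7 a methyl group. C3-C7 drops to a double bond on the right-hand side, and C4-N9 drops to a single bond. Read the product as a loop and you pass through C3, C7, C8, N9 and C4, so a ring of five atoms closes.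

The step drawn here, read from left to right, is a 1,3-dipolar cycloaddition of an azomethine ylide to an alkyne.

The saddle point and the minima on both sides were optimised at B3LYP-D3(BJ)/def2-SVP, and every other level here is a single point on those geometries. In the calculation the acetyl carbonyl group is s-cis to the reacting C4-N9 double bond at this saddle point.

That leaves three questions. How high is the barrier at the level of the geometry? What does each other level do to that number? And what value does the reaction energy take at each level?

Unless something else is named, barriers are counted from the separated molecules and given in electronic energy, in the gas phase, at B3LYP-D3(BJ)/def2-SVP.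

Take the shifts before the barriers themselves, one level at a time. In the calculation, going from B3LYP-D3(BJ)/def2-SVP to M06-2X/def2-TZVP//B3LYP-D3(BJ)/def2-SVP, in electronic energy in the gas phase, raises the barrier, counted from the separated molecules, by 4.2 kcal/mol. On the same geometries, going from B3LYP-D3(BJ)/def2-SVP to ωB97M-V/def2-TZVP//B3LYP-D3(BJ)/def2-SVP, in electronic energy in the gas phase, raises the barrier, counted from the separated molecules, by 3.2 kcal/mol. For the last of the three levels, going from B3LYP-D3(BJ)/def2-SVP to ωB97X-D/def2-SVP//B3LYP-D3(BJ)/def2-SVP, in electronic energy in the gas phase, raises the barrier, counted from the separated molecules, by 1.9 kcal/mol.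

As for the barriers themselves, the barrier in electronic energy above the separated molecules in the gas phase, always with the saddle point and the minima on both sides as optimised at B3LYP-D3(BJ)/def2-SVP, comes to 4.3 kcal/mol at B3LYP-D3(BJ)/def2-SVP, 8.5 kcal/mol at M06-2X/def2-TZVP, 7.5 kcal/mol at ωB97M-V/def2-TZVP and 6.2 kcal/mol at ωB97X-D/def2-SVP.

The reaction energy is a second number for the same step, taken between the two sides as drawn, and we go through the levels in the same order. The calculation begins from a reaction energy that comes to -70.0 kcal/mol in electronic energy between the separate, relaxed molecules of the two sides at B3LYP-D3(BJ)/def2-SVP in the gas phase. Beside it stands a reaction energy that comes to -67.6 kcal/mol in electronic energy between the separate, relaxed molecules of the two sides at M06-2X/def2-TZVP//B3LYP-D3(BJ)/def2-SVP in the gas phase. Then comes a reaction energy that comes to -74.2 kcal/mol in electronic energy between the separate, relaxed molecules of the two sides at ωB97M-V/def2-TZVP//B3LYP-D3(BJ)/def2-SVP in the gas phase. The series closes with a reaction energy that comes to -79.9 kcal/mol in electronic energy between the separate, relaxed molecules of the two sides at ωB97X-D/def2-SVP//B3LYP-D3(BJ)/def2-SVP in the gas phase.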